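I start with what the forecaster could see. It had the two drawn molecules, the list of bonds that change, and the question. It had no energy, no length, no bond order. I put myself in the same seat and read the drawings.

The reaction is `Cl[C:6]#[N+:9][O-:7].O=C1CCC[CH:2]=[C:5]1F>>O=C1CCC[C@H:2]2[C:6](Cl)=[N:9][O:7][C@@:5]12F`. Partner A is `[O-:7][N+:9]#[C:6]Cl`, which bears C6, O7 and N9, and partner B is `O=C1CCC[CH:2]=[C:5]1F`, which bears C2 and C5. Partner A is a short chain. A chlorine sits on C6, C6 is joined to N9 by a triple bond as drawn, and N9 carries O7. N9 has a formal positive charge and O7 a formal negative one. Partner B is a six-membered ring with a ketone. C5 sits next to the carbonyl carbon and bears a fluorine. C2 bears a hydrogen and is joined to C5 by a double bond.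

What must happen? C6-C2 forms. O7-C5 forms. C2-C5 drops to a single bond. C6-N9 drops to a double bond. The product is `O=C1CCC[C@H:2]2[C:6](Cl)=[N:9][O:7][C@@:5]12F`, with a new five-membered ring fused to the old six-membered one. The new ring holds C2, C5, O7, N9 and C6.

Now the forecast, in brief. The forecaster reasoned that both new bonds would be made in one transition state, though to unequal extent. It thought that C2 would be the electron-poor end of the alkene, and it mistook C6 for the more nucleophilic end of partner A, which in a nitrile oxide like this one is the oxygen. The C6-C2 distance was therefore expected to be the shorter of the two. The forecaster argued that C5 would end up with four non-hydrogen neighbours and, from the same mistaken premise, that O7 would be the weaker donor. The O7-C5 distance should then stay longer. On the barrier, the forecaster assumed that the electronic part would be small for a cycloaddition of this kind. It reasoned that bringing two molecules together would add an entropic penalty on top. On position, the forecaster pictured forming bonds still long and the bonding inside both partners only slightly altered. It concluded that the saddle point would lie early on the path.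

I turn to the calculation, geometry before energy. The reacting atoms form a ring of five atoms at the saddle point, and the vibrational analysis there has a single imaginary frequency of 358i cm-1. I take the carbon-carbon contact. The optimised saddle point has C6-C2 measuring 2.23 Å at the transition state. The forecast of 2.18 Å for C6-C2 came out 0.05 Å too short, which counts as a hit. I move to the oxygen end, where the same structure shows O7-C5 measuring 2.53 Å. For this distance, the forecast of 2.50 Å for O7-C5 came out 0.03 Å too short, which counts as a hit. For scale I note the far end, with C6-C2 measuring 1.51 Å at the product end of the path and O7-C5 measuring 1.42 Å.

How is the motion shared out? Of the stretching of the two forming bonds in the imaginary mode, C6-C2 makes up 75%. As for the sequence, along the path O7-C5 lags behind C6-C2, and along the path the bonds change in one stage.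

Next I ask how far the bonding has come. A word on definitions: the bond orders are of Wiberg's kind, in the IAO basis and the charges are IAO charges, at B3LYP-D3(BJ)/def2-SVP. C6-C2 has made 26% of its change in bond order at the transition state, and O7-C5 has made 13% of its change in bond order. Inside the partners I find a bond order of 2.05 for C6-N9, a bond order of 1.55 for C2-C5 and a bond order of 1.43 for O7-N9. On average the two forming bonds stand at 20% of their change in bond order. On the position of the saddle point, the blind forecast that the transition state would be early holds: the transition state is early.

Does charge move between the partners? Partner A has taken up 0.03 e of charge at the transition state.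

Only the energy is left. The convention comes with it: barriers are counted from the separated molecules; unless something else is named they are given in free energy (harmonic, 1 atm), in the gas phase, at ωB97M-V/def2-TZVP//B3LYP-D3(BJ)/def2-SVP. I look at the end of the path, and the calculation gives a reaction energy in free energy (harmonic, 1 atm) between the separate, relaxed molecules of the two sides at ωB97M-V/def2-TZVP//B3LYP-D3(BJ)/def2-SVP in the gas phase that comes to -44.1 kcal/mol. A continuum of acetonitrile is also on hand: going from the gas phase to the SMD (solvation model based on density) continuum model of acetonitrile at B3LYP-D3(BJ)/def2-SVP, in electronic energy, moves the barrier, counted from the separated molecules, by 0.1 kcal/mol, which counts as about the same. Then the climb itself. At the geometry level I get a barrier of 17.2 kcal/mol in free energy (harmonic, 1 atm) above the separated molecules at B3LYP-D3(BJ)/def2-SVP in the gas phase. The reference level yields a barrier of 22.9 kcal/mol in free energy (harmonic, 1 atm) above the separated molecules at ωB97M-V/def2-TZVP//B3LYP-D3(BJ)/def2-SVP in the gas phase. Set against that number, the blind forecast of 22.0 kcal/mol for the barrier in free energy (harmonic, 1 atm) above the separated molecules at ωB97M-V/def2-TZVP//B3LYP-D3(BJ)/def2-SVP in the gas phase came out 0.9 kcal/mol too low, which counts as a hit.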